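A: Start with the groups on the reacting atoms in `C/[C:6](=[CH:8]/[C:4](C(F)(F)F)=[O:5])[O:9][C:1](=O)c1ccco1>>C[C:6](/[CH:8]=[C:4](/C(F)(F)F)[O:5][C:1](=O)c1ccco1)=[O:9]`. On the left side, C6 carries a methyl group and O9, and O9 links C6 to the carbonyl carbon C1.

B: And what is on C1?

A: A carbonyl oxygen and a furan ring, joined at the ring carbon next to the ring oxygen. The unit on O9 is a furoyl group, and O9 is the single-bonded oxygen of an ester.

B: What lies at the other end of the chain?

A: C6 is double-bonded to C8, which bears one hydrogen. C8 is bonded to C4, and C4 carries the trifluoromethyl group and a carbonyl oxygen, O5.

B: So the chain reads O9, C6, C8, C4, O5, with an oxygen at each end. What is different on the right side?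

A: The furoyl group is now bonded to O5, and O5 is the ester oxygen. O9 is a carbonyl oxygen on C6, and the carbon-carbon double bond lies between C8 and C4.

B: Does anything enter or leave?

A: Nothing does. Both sides hold the same atoms, so the product is an isomer of the reactant.

B: Which groups stand outside the change?

A: The methyl group, the trifluoromethyl group and the furan ring carry none of the bonds that change. The furoyl group passes as a unit from one end of the chain to the other, with C1 as the atom that changes partners.

B: So C1 leaves O9 and binds O5 in one step.

A: No structure was relaxed in a solvent: each number there rests on single points at the gas-phase geometries and is set against the gas phase; energies are electronic, at B3LYP-D3(BJ)/def2-SVP, the barrier counted from the minimum at the reactant end of the path; 0.5 kcal/mol or less counts as about the same. For the passage of C1 from O9 to O5, the calculation finds a barrier of 16.3 kcal/mol in the gas phase.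

B: The conductor-like model raises the barrier by 1.0 kcal/mol in acetonitrile and raises it by 0.6 kcal/mol in toluene.

A: SMD raises the barrier by 0.7 kcal/mol in acetonitrile and raises it by 0.3 kcal/mol in toluene: the second counts as about the same as in the gas phase.

B: The conductor-like model and SMD lie within 0.5 kcal/mol of each other in the barrier, for each solvent.

A: The charges are IAO charges.

B: The labelled atoms are the carbonyl carbon C1, the two oxygens O5 and O9, and the chain carbons C4, C6 and C8: O5-C1 forms, O9-C1 breaks, C4-C8 rises to a double bond, C6-O9 rises to a double bond, O5-C4 drops to a single bond, and C8-C6 drops to a single bond.

A: The labelled atoms bear 0.15 e more charge, whatever its sign, at the transition state than at the reactant end of the path. In every 100 steps computed alike whose labelled atoms bear over 0.10 e more charge, signs aside, at the transition state, acetonitrile in the conductor-like model lowers the barrier in 62, raises it in 17 and leaves it about the same in 21: this step belongs to the 17 with the higher barrier; in SMD acetonitrile raises this step's barrier.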